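`CC[C:3]1=[C:8](C)[C@H:6]2[N:10]=[N:1][C@:5]1(C)[N:11]=[N:7]2`

A: Start with what sits on the reacting atoms. The bridgehead C5 carries a methyl group, and the bridgehead C6 carries a hydrogen. Next to them in the ring, C3 bears an ethyl group and C8 bears a methyl group. C5 is bound to N11 and C6 is bound to N7, and those two nitrogens are joined to each other in a bridge. A second pair of nitrogens, N1 and N10, links the same two bridgeheads.

B: And the step itself?

A: Drawn out, it is `CC[C:3]1=[C:8](C)[C@H:6]2[N:10]=[N:1][C@:5]1(C)[N:11]=[N:7]2>>CC[c:3]1[c:5](C)[n:1][n:10][cH:6][c:8]1C.[N:7]#[N:11]`. C5-N11 and N7-C6 break, and N7 and N11 leave as dinitrogen. The ring that stays holds C3, C8, C6, N10, N1 and C5. The step drawn here, read from left to right, is a retro-Diels-Alder loss of dinitrogen from the bicyclic adduct of an azine and an alkyne.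

B: What would one expect from these structures alone?

A: One would expect a very large driving force, since the triple bond of dinitrogen would form and the remaining ring would become strongly stabilised. The forecaster reasoned that this driving force should put the transition state early. The forecaster expected a single concerted motion through one transition state. It reasoned that C5-N11 should lengthen ahead of N7-C6 because the more substituted C5 should better carry a developing electron deficiency. The forecaster judged that the barrier would be low for an extrusion of this kind.

B: Then follow the path from the reactant end.

A: The setting, unless another is named: electronic energy, B3LYP-D3(BJ)/def2-SVP, the gas phase, with a barrier measured from the minimum at the reactant end of the path. Bond orders are Wiberg bond orders in the IAO basis.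

B: Where does the transition state lie?

A: The transition state comes at 15% of the stretch of the path in which the bonds change.

B: How far have the breaking bonds C5-N11 and N7-C6 come there?

A: The blind forecast that the transition state would be early holds: at the transition state the two breaking bonds stand, on average, at 23% of their change in bond order; under 40% counts as early and over 60% as late, so it is early; the per cent of the stretch measures something else, the place on the way.

B: Do those two bonds change together or one after the other?

A: The blind forecast that C5-N11 would change before N7-C6 along the path does not hold: along the path C5-N11 and N7-C6 change together.

B: In how many stages does the path run?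

A: The forecast that the path would run in one stage holds: the path runs in one stage.

B: How high is the barrier?

A: The calculation gives a 2.3 kcal/mol barrier in electronic energy above the minimum at the reactant end of the path at ωB97M-V/def2-TZVP//B3LYP-D3(BJ)/def2-SVP in the gas phase. Beside it stands a 1.3 kcal/mol barrier in electronic energy above the minimum at the reactant end of the path at B3LYP-D3(BJ)/def2-SVP in the gas phase. The blind forecast of 14.0 kcal/mol for the barrier in electronic energy above the minimum at the reactant end of the path at B3LYP-D3(BJ)/def2-SVP in the gas phase proved 12.7 kcal/mol too high.

B: What do C5-N11 and N7-C6 measure at the next point of the path?

A: 26% of the way along the stretch of the path in which the bonds change, the electronic energy at B3LYP-D3(BJ)/def2-SVP in the gas phase lies 0.1 kcal/mol below the minimum at the reactant end of the path; C5-N11 measures 1.80 Å (bond order 0.54), N7-C6 measures 1.79 Å (0.56).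

B: And C5-N11 and N7-C6 at a point beyond that?

A: 73% of the way along that stretch, the energy lies at -30.7 kcal/mol; C5-N11 measures 2.22 Å (bond order 0.11), N7-C6 measures 2.24 Å (0.12). The path goes on beyond the point at 73% of that stretch: the energy there is still 31.8 kcal/mol above the minimum at the product end of the path. The step has a reaction energy of -62.5 kcal/mol in electronic energy between the minima at the two ends of the path at B3LYP-D3(BJ)/def2-SVP in the gas phase.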